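Question: in the step `C[Si](C)(C)Oc1ccc(-[c:5]2[n:7][s:3][c:6](=O)[o:8]2)s1>>C[Si](C)(C)Oc1ccc([C:5]#[N+:7][S-:3])s1.O=[C:6]=[O:8]`, which bonds change between the labelled atoms, and how does its barrier compare between two kinds of calculation on the same structures?

C5 carries a thiophene ring through a carbon-carbon bond, and the other carbon next to the thiophene sulfur bears a trimethylsilyloxy group. The ring that holds C5 has five members, in the order C5, N7, S3, C6, O8. C6 is a carbonyl carbon: it bears a doubly bonded oxygen outside the ring, with S3 and O8 as its ring neighbours. N7 and S3 carry no substituent outside the ring, and C5 has O8 and N7 as its ring neighbours. As drawn, from left to right, this step is a loss of carbon dioxide from a 1,3,4-oxathiazol-2-one to a nitrile sulfide.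

Two bonds break, C5-O8 and S3-C6. These are the two ring bonds that link the chain of C5, N7 and S3 to the unit of C6 and O8, so the ring opens and two molecules leave it. S3 remains bonded to N7 on both sides of the equation. No bond of the thiophene ring or of the trimethylsilyloxy group changes. In the new chain, C5 bears the thiophene ring and a triple bond to N7, N7 carries a formal positive charge, and S3 stands at the end with a formal negative charge. C6-O8 rises to a double bond, and C6 now has two double bonds to oxygen in carbon dioxide.

Gas phase, electronic energies, barriers from the reactant at its lowest located minimum; the geometries come from B3LYP-D3(BJ)/def2-SVP. This step's barrier is 39.6 kcal/mol at M06-2X/def2-TZVP and 40.2 kcal/mol at ωB97M-V/def2-TZVP: it moves by +0.6 kcal/mol. For that change the class's median is +1.1 kcal/mol over 170 steps computed alike; eight of ten lie between +0.7 kcal/mol and +1.2 kcal/mol; this step lies under the lower end of that span. In eight of ten or more of these steps the class's median, added to the barrier at M06-2X/def2-TZVP, gave the barrier at ωB97M-V/def2-TZVP to within 0.4 kcal/mol: on a next step of the class computed alike allow for that much. For this step the sum is 40.7 kcal/mol and the barrier at ωB97M-V/def2-TZVP 40.2 kcal/mol: 0.5 kcal/mol apart, outside the allowance; without the median added the miss is 0.6 kcal/mol; this step is itself among the 170 steps counted.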